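Start with what the drawing shows, and trust nothing beyond it. In `C/[CH:9]=[CH:8]\[CH2:7][O:3][C:5](=[NH:6])C(F)(F)F` a methyl group sits on C9, the outer end of the C8-C9 double bond. C8 is joined to C7, a methylene carbon, and C7 carries O3. O3 leads on to C5, which bears the trifluoromethyl group and a double bond to N6, and N6 carries one hydrogen.

What has to change on the way to `[CH2:7]=[CH:8][C@H:9](C)[NH:6][C:5](=[O:3])C(F)(F)F`? N6-C9 forms and O3-C7 breaks. C5-O3 rises to a double bond, and C7-C8 rises to a double bond. N6-C5 drops to a single bond, and C8-C9 drops to a single bond. None of this says how high the barrier of the step stands.

A sceptic then asks what any number rests on. The saddle point, where the reacting atoms form a chair ring of six atoms, and the minima on both sides were optimised at B3LYP-D3(BJ)/def2-SVP in the gas phase. Every other level here is a single point on those geometries. What is the barrier at the geometry's own level, and what is the reaction energy? What does each other level give for these two, and how large is each shift?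

The starting point of every count needs fixing. Barriers are counted from the reactant at its lowest located minimum; unless something else is named they are given in electronic energy, in the gas phase, at B3LYP-D3(BJ)/def2-SVP.

Begin at the geometry's own level. The calculation arrives at a barrier of 32.2 kcal/mol in electronic energy above the reactant at its lowest located minimum at B3LYP-D3(BJ)/def2-SVP in the gas phase. Between the two sides it has a -18.6 kcal/mol reaction energy in electronic energy between the separate, relaxed molecules of the two sides at B3LYP-D3(BJ)/def2-SVP in the gas phase.

Take a change of basis set next. What stands there? The single point delivers a barrier of 30.6 kcal/mol in electronic energy above the reactant at its lowest located minimum at B3LYP-D3(BJ)/6-31G(d)//B3LYP-D3(BJ)/def2-SVP in the gas phase. For the two sides it delivers a -16.9 kcal/mol reaction energy in electronic energy between the separate, relaxed molecules of the two sides at B3LYP-D3(BJ)/6-31G(d)//B3LYP-D3(BJ)/def2-SVP in the gas phase. How large is the shift? Set against B3LYP-D3(BJ)/def2-SVP, B3LYP-D3(BJ)/6-31G(d)//B3LYP-D3(BJ)/def2-SVP lowers the barrier, counted from the reactant at its lowest located minimum, by 1.5 kcal/mol, both in electronic energy in the gas phase.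

Now comes a further level, on the same basis set. Its single point returns a barrier of 34.1 kcal/mol in electronic energy above the reactant at its lowest located minimum at B3LYP/6-31G(d)//B3LYP-D3(BJ)/def2-SVP in the gas phase. The two sides stand at a -16.2 kcal/mol reaction energy in electronic energy between the separate, relaxed molecules of the two sides at B3LYP/6-31G(d)//B3LYP-D3(BJ)/def2-SVP in the gas phase. And the shift? Set against B3LYP-D3(BJ)/def2-SVP, B3LYP/6-31G(d)//B3LYP-D3(BJ)/def2-SVP raises the barrier, counted from the reactant at its lowest located minimum, by 1.9 kcal/mol, both in electronic energy in the gas phase.

One level remains to be checked, again on that basis set. Its single point yields a barrier of 39.2 kcal/mol in electronic energy above the reactant at its lowest located minimum at M06-2X/6-31G(d)//B3LYP-D3(BJ)/def2-SVP in the gas phase. Between the two sides it yields a -15.5 kcal/mol reaction energy in electronic energy between the separate, relaxed molecules of the two sides at M06-2X/6-31G(d)//B3LYP-D3(BJ)/def2-SVP in the gas phase. What is the shift this time? Set against B3LYP-D3(BJ)/def2-SVP, M06-2X/6-31G(d)//B3LYP-D3(BJ)/def2-SVP raises the barrier, counted from the reactant at its lowest located minimum, by 7.0 kcal/mol, both in electronic energy in the gas phase.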